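`COCC[S:1]C.CCC[CH2:2][Br:7]`

The sulfur atom S1 in `COCC[S:1]C` carries two carbon groups, a methyl group and an ethyl chain that ends in a methoxy group, and as drawn it is neutral with two bonds. The second reactant, `CCC[CH2:2][Br:7]`, is a butyl chain with a bromine atom, Br7, on its terminal methylene carbon C2; a propyl group is the carbon neighbour of C2, and two hydrogens complete that atom. The reaction is `COCC[S:1]C.CCC[CH2:2][Br:7]>>CCC[CH2:2][S@@+:1](C)CCOC.[Br-:7]`. As drawn, from left to right, this step is a bimolecular alkylation of a sulfide by an alkyl halide to a sulfonium salt. In the product S1 is bonded to three carbon groups, the methyl group, the methoxyethyl chain and the butyl chain through C2, and it bears a formal positive charge. Br7 stands alone as bromide with a formal negative charge. Two charges appear on the product side, where the reactant side has none. One bond must form, S1-C2, and one must break, C2-Br7; every other bond in both molecules stays as drawn. Both changes meet at the single carbon atom C2, which holds a bond to Br7 on one side of the arrow and to S1 on the other.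

The drawn structures end there; the path comes from the calculation. What follows is electronic energy at B3LYP-D3(BJ)/ma-def2-SVP (with p functions on hydrogen) in a conductor-like polarizable continuum model of acetonitrile wherever nothing else is named, with each barrier counted from the complex of the two partners; the geometries were optimised in that medium too. Bond orders are Wiberg bond orders in the IAO basis. The path runs in one stage. Along that path C2 is the atom to watch, with its bonds to S1 and Br7. At 1% of the stretch of the path in which the bonds change the electronic energy at B3LYP-D3(BJ)/ma-def2-SVP (with p functions on hydrogen) in a conductor-like polarizable continuum model of acetonitrile is 5.8 kcal/mol above the complex of the two partners, with S1-C2 at 3.00 Å (bond order 0.04), C2-Br7 at 2.09 Å (0.88).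

Where does the transition state lie? The transition state lies at 46% of the stretch of the path in which the bonds change. How far have the bond changes come at that point? Judged by how far the bond changes have come at the transition state, 45% on average (under 40% early, over 60% late), the transition state is central; the per cent of the stretch says where it lies on the way, which is another measure. How high does the transition state stand? The calculation places it at a barrier in electronic energy above the complex of the two partners at B3LYP-D3(BJ)/ma-def2-SVP (with p functions on hydrogen) in a conductor-like polarizable continuum model of acetonitrile that comes to 14.5 kcal/mol. Beside it stands a barrier in electronic energy above the complex of the two partners at ωB97M-V/def2-TZVP//B3LYP-D3(BJ)/ma-def2-SVP (with p functions on hydrogen) in a conductor-like polarizable continuum model of acetonitrile that comes to 19.9 kcal/mol.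

The next look goes to S1-C2 and C2-Br7 again. At 98% of the stretch of the path in which the bonds change the electronic energy at B3LYP-D3(BJ)/ma-def2-SVP (with p functions on hydrogen) in a conductor-like polarizable continuum model of acetonitrile is 1.0 kcal/mol below the complex of the two partners, with S1-C2 at 1.98 Å (bond order 0.88), C2-Br7 at 3.02 Å (0.04). At 98% of that stretch the path is not yet at its end: the energy there lies 10.4 kcal/mol above the minimum at the product end of the path. The step comes out with a reaction energy of -11.4 kcal/mol in electronic energy between the minima at the two ends of the path at B3LYP-D3(BJ)/ma-def2-SVP (with p functions on hydrogen) in a conductor-like polarizable continuum model of acetonitrile.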